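`Clc1ccc([N:9]=[N+:5]=[N-:6])cc1.CO/[CH:3]=[CH:1]/C#N`

Look at five atoms, N9, N5, N6, C3 and C1: at the saddle point they form the ring in which the bonds change. Here is the reaction as drawn, with those labels on it: `Clc1ccc([N:9]=[N+:5]=[N-:6])cc1.CO/[CH:3]=[CH:1]/C#N>>CO[C@H:3]1[N:6]=[N:5][N:9](c2ccc(Cl)cc2)[C@@H:1]1C#N`. As drawn, from left to right, this step is a 1,3-dipolar cycloaddition of an azide to an alkene.

What can you read off the drawing? N5 is the middle nitrogen of the azide and N6 its end, while N9 carries the chlorophenyl ring. On the alkene, C3 bears the methoxy group and C1 the cyano group. Two bonds form, N9-C1 and N6-C3. On the product side, N9-N5 drops to a single bond and C1-C3 drops to a single bond.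

The saddle point and the minima on both sides were optimised at B3LYP-D3(BJ)/def2-SVP, and every other level you meet today is a single point on those structures. You have two open questions. How high does the saddle point lie? And how far does that number differ from level to level?

One convention comes in here: unless something else is named, an energy here is an electronic energy at B3LYP-D3(BJ)/def2-SVP in the gas phase and a barrier is counted from the separated molecules. The calculation gives a 19.7 kcal/mol barrier in electronic energy above the separated molecules at B3LYP-D3(BJ)/def2-SVP in the gas phase. And the product side? For the two ends of the step you get a reaction energy that comes to -16.4 kcal/mol in electronic energy between the separate, relaxed molecules of the two sides at B3LYP-D3(BJ)/def2-SVP in the gas phase.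

Now keep the basis set and change the functional. What does the single point say? It comes to a 19.5 kcal/mol barrier in electronic energy above the separated molecules at PBE0-D3(BJ)/def2-SVP//B3LYP-D3(BJ)/def2-SVP in the gas phase. For the two ends of the step you now have a reaction energy that comes to -23.5 kcal/mol in electronic energy between the separate, relaxed molecules of the two sides at PBE0-D3(BJ)/def2-SVP//B3LYP-D3(BJ)/def2-SVP in the gas phase. In electronic energy in the gas phase, the change from B3LYP-D3(BJ)/def2-SVP to PBE0-D3(BJ)/def2-SVP//B3LYP-D3(BJ)/def2-SVP moves the barrier, counted from the separated molecules, by 0.2 kcal/mol: the two values count as about the same.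

Keep that basis set once more and take a further functional. Here the computed value is a 24.2 kcal/mol barrier in electronic energy above the separated molecules at ωB97X-D/def2-SVP//B3LYP-D3(BJ)/def2-SVP in the gas phase. The two ends of the step? They give a reaction energy that comes to -23.0 kcal/mol in electronic energy between the separate, relaxed molecules of the two sides at ωB97X-D/def2-SVP//B3LYP-D3(BJ)/def2-SVP in the gas phase. In electronic energy in the gas phase, the change from B3LYP-D3(BJ)/def2-SVP to ωB97X-D/def2-SVP//B3LYP-D3(BJ)/def2-SVP raises the barrier, counted from the separated molecules, by 4.5 kcal/mol.

Now the functional stays and the basis set changes, and there are two basis sets to look at. With the first of them you find a 27.8 kcal/mol barrier in electronic energy above the separated molecules at ωB97X-D/def2-TZVP//B3LYP-D3(BJ)/def2-SVP in the gas phase. Beside that barrier stands a reaction energy that comes to -17.1 kcal/mol in electronic energy between the separate, relaxed molecules of the two sides at ωB97X-D/def2-TZVP//B3LYP-D3(BJ)/def2-SVP in the gas phase. In electronic energy in the gas phase, the change from B3LYP-D3(BJ)/def2-SVP to ωB97X-D/def2-TZVP//B3LYP-D3(BJ)/def2-SVP raises the barrier, counted from the separated molecules, by 8.1 kcal/mol.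

And the other basis set? The single point there comes to a 24.7 kcal/mol barrier in electronic energy above the separated molecules at ωB97X-D/6-311+G(d,p)//B3LYP-D3(BJ)/def2-SVP in the gas phase. Beside that barrier stands a reaction energy that comes to -20.5 kcal/mol in electronic energy between the separate, relaxed molecules of the two sides at ωB97X-D/6-311+G(d,p)//B3LYP-D3(BJ)/def2-SVP in the gas phase. In electronic energy in the gas phase, the change from B3LYP-D3(BJ)/def2-SVP to ωB97X-D/6-311+G(d,p)//B3LYP-D3(BJ)/def2-SVP raises the barrier, counted from the separated molecules, by 5.0 kcal/mol.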